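`O=C1CC[N+:8](=[CH2:4])[N-:1]1.C1CC1[CH:6]=[CH2:5]>>O=C1CC[N:8]2[CH2:4][C@H:6](C3CC3)[CH2:5][N:1]12`

`O=C1CC[N+:8](=[CH2:4])[N-:1]1.COC[CH:6]=[CH2:5]>>COC[C@H:6]1[CH2:4][N:8]2CCC(=O)[N:1]2[CH2:5]1`

One class holds both reactions shown: taken from left to right as drawn, either one is a 1,3-dipolar cycloaddition of an azomethine imine to an alkene.

The cyclopropyl member and the methoxymethyl member both have the same azomethine imine on the left-hand side, `O=C1CC[N+:8](=[CH2:4])[N-:1]1`: a five-membered ring made of two neighbouring nitrogens, a carbonyl carbon and two methylene carbons. Ring nitrogen N8 carries a positive formal charge and a methylene outside the ring, C4, joined by a double bond. N1, bonded to N8 and the carbonyl carbon, carries the negative formal charge. The other molecule on the left-hand side is an alkene with a terminal methylene, C5, double-bonded to C6: `C1CC1[CH:6]=[CH2:5]` in the cyclopropyl member, `COC[CH:6]=[CH2:5]` in the methoxymethyl member. The right-hand side of each reaction is a single molecule, `O=C1CC[N:8]2[CH2:4][C@H:6](C3CC3)[CH2:5][N:1]12` and `COC[C@H:6]1[CH2:4][N:8]2CCC(=O)[N:1]2[CH2:5]1` respectively, with two five-membered rings sharing a nitrogen-nitrogen bond. Going from left to right, C4-C6 forms and N1-C5 forms. C4-N8 drops to a single bond, C6-C5 drops to a single bond, and the formal charges on N1 and N8 are gone. The one group changed is the group on C6, an atom whose bonds change, and it stands there on both sides. The cyclopropyl group is bonded to C6 through a ring carbon, the methoxymethyl group through its methylene carbon. On the right-hand side, C6 is the ring atom between C4 and C5.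

A difference of 1.0 kcal/mol or less is too close to call; above that, the lower reaction energy is the more negative or less positive one; a reaction energy is, for both members, the difference between the separate, relaxed molecules of the two sides, left-hand side subtracted from right-hand side; what is compared throughout is the electronic reaction energy at B3LYP-D3(BJ)/def2-SVP; the structures of reactants and products were optimised once, in the gas phase, and both media use them.

In the gas phase, -41.8 kcal/mol is computed as the reaction energy of the cyclopropyl member, -44.6 kcal/mol as that of the methoxymethyl member; the two differ by 2.8 kcal/mol, with the methoxymethyl member the lower.

For the reaction energy in a conductor-like polarizable continuum model of acetonitrile the calculation returns -35.3 kcal/mol for the cyclopropyl member and -37.7 kcal/mol for the methoxymethyl member; the methoxymethyl member's reaction energy is the lower of the two, by 2.4 kcal/mol.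

The difference, the methoxymethyl member's reaction energy less the cyclopropyl member's, is what a formal exchange would cost or give: the methoxymethyl member's reaction forwards together with the cyclopropyl member's backwards.

From the gas phase to the conductor-like model of acetonitrile, +6.5 kcal/mol is the shift of the cyclopropyl member's reaction energy and +6.9 kcal/mol that of the methoxymethyl member's; the difference reads -2.8 kcal/mol in the gas phase and -2.4 kcal/mol in the conductor-like model of acetonitrile and so changes by 0.4 kcal/mol.

From 303 reactions of this class 288 pairs were formed and counted: one reaction energy shifts by 5.5 kcal/mol and a pair's difference by 0.8 kcal/mol (median sizes); in eight pairs out of ten the difference changes by 1.6 kcal/mol at most; for the 200 pairs that can be ranked in the gas phase, the ranking in the conductor-like model of acetonitrile is the same in 165, reversed in 3 and too close to call in 32; this pair is one of the pairs counted for the class.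

For one more pair from the class, carry the difference in the gas phase over unchanged; eight times out of ten the difference in the conductor-like model of acetonitrile lies within 1.6 kcal/mol of that; the ranking is kept in 165 of 200 ranked pairs; a difference changes by 0.8 kcal/mol in the median, a reaction energy on its own shifts by 5.5 kcal/mol: at least twice as much; what is measured is the change of medium, not the error of the continuum model.

The rule, applied to this pair, misses by 0.4 kcal/mol, within the 1.6 kcal/mol allowed; the methoxymethyl member stays the lower member, in the gas phase and in the conductor-like model of acetonitrile.

How often such an estimate holds was counted on some computed cases of the class; for further cases it may hold less often.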